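Which bonds have to change to get from one side to the other in `C[S@@:4](=[O:1])[C@@:8](C)(CCc1ccco1)[CH3:2]>>C[S:4][OH:1].C[C:8](CCc1ccco1)=[CH2:2]`?

The bond to be made is H2-O1, and the bonds to be broken are H2-C2 and C8-S4. As drawn, from left to right, this step is a sulfoxide syn elimination. Let us go through the drawing slowly. One molecule stands on the reactant side. Its sulfur, S4, carries a methyl group, the doubly bonded oxygen O1 and the carbon C8. C8 carries S4, C2, one further methyl group and a chain of two methylene groups. That chain ends at a furan ring, joined through the ring carbon next to the ring oxygen. C2 is itself a methyl group, and H2 is one of its three hydrogens. Two separate molecules stand on the product side. One of them is small: a methyl group on S4, a single bond from sulfur to oxygen, and the former H2 on O1. The other is an alkene, in which C2-C8 rises to a double bond. C2 is now a methylene end, and C8 bears the further methyl group and the chain to the furan ring.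

Each reaction energy is taken between the separate, relaxed molecules of the two sides; the geometries come from B3LYP-D3(BJ)/def2-SVP and stay the same at both levels; all energies are electronic energies in the gas phase. At M06-2X/def2-TZVP this step's reaction energy is 16.1 kcal/mol; at ωB97M-V/def2-TZVP it is 17.8 kcal/mol: the reaction energy shifts by +1.7 kcal/mol. Among the 87 steps counted for this class, the median shift is +1.9 kcal/mol, with eight of ten between +1.5 kcal/mol and +2.3 kcal/mol; among those counted, this step lies inside that span. For a further step in this class, add 1.9 kcal/mol to the value at M06-2X/def2-TZVP, and the result estimates its reaction energy at ωB97M-V/def2-TZVP; the margin is 0.4 kcal/mol (how far the span above reaches from its median); it is the shift's spread that the margin measures: how near either level comes to the true value is another matter. Applied to this step, the rule turns 16.1 kcal/mol into 18.0 kcal/mol (plus 1.9 kcal/mol); at ωB97M-V/def2-TZVP the calculation gives 17.8 kcal/mol, a gap of 0.2 kcal/mol, inside the margin.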